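`Cc1ccc([N:6]=[N+:7]=[N-:2])cc1.N#C/[CH:4]=[CH:5]\C#N`

The substituted nitrogen N6 of the azide carries a benzene ring with a methyl group para to it. The alkene carbons C4 and C5 each bear one cyano group and one hydrogen, and the two cyano groups are drawn cis. The reaction as drawn is `Cc1ccc([N:6]=[N+:7]=[N-:2])cc1.N#C/[CH:4]=[CH:5]\C#N>>Cc1ccc([N:6]2[N:7]=[N:2][C@H:5](C#N)[C@@H:4]2C#N)cc1`. As drawn, from left to right, this step is a 1,3-dipolar cycloaddition of an azide to an alkene. The new bonds are N6-C4 and N2-C5, and they close a five-membered ring of N6, N7, N2, C5 and C4.

The forecaster reasoned that the two cyano groups would leave the empty pi orbital of the alkene low. It reasoned that the aryl group on N6 would raise the occupied orbital of the azide. That pairing should bring the barrier below that of an unactivated alkene. It expected the bend at N7 to keep azide additions sluggish. The forecaster weighed these effects and settled on one value for the barrier. The forecaster reasoned that exchanging pi bonding for two new sigma bonds should release energy. It expected the lost conjugation between alkene and cyano groups to temper the gain. The weak nitrogen-nitrogen single bond in the ring should temper it as well. A destabilised electron-poor alkene should enlarge the release.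

For what follows, here the level is ωB97M-V/def2-TZVP//B3LYP-D3(BJ)/def2-SVP in the gas phase, energies are told in electronic energy and a barrier is measured from the separated molecules, save where something else is named. The calculation places the saddle point at a 17.4 kcal/mol barrier at ωB97M-V/def2-TZVP//B3LYP-D3(BJ)/def2-SVP in the gas phase, in electronic energy, above the separated molecules. The blind forecast of 18.0 kcal/mol for the barrier in electronic energy above the separated molecules at ωB97M-V/def2-TZVP//B3LYP-D3(BJ)/def2-SVP in the gas phase came out 0.6 kcal/mol too high, which counts as a hit.

The same saddle point carries other numbers in other kinds of energy. Zero-point energy brings an 18.2 kcal/mol barrier at ωB97M-V/def2-TZVP//B3LYP-D3(BJ)/def2-SVP in the gas phase, in electronic energy with zero-point energy, above the separated molecules. Enthalpy gives a 17.7 kcal/mol barrier at ωB97M-V/def2-TZVP//B3LYP-D3(BJ)/def2-SVP in the gas phase, in enthalpy, above the separated molecules. The free energy of activation is the free-energy difference between the saddle point and the starting state, the quantity that enters the rate constant of transition state theory. Free energy comes out as a 30.3 kcal/mol barrier at ωB97M-V/def2-TZVP//B3LYP-D3(BJ)/def2-SVP in the gas phase, in free energy (harmonic, 1 atm), above the separated molecules. The treatment of low modes after Grimme gives a 31.6 kcal/mol barrier at ωB97M-V/def2-TZVP//B3LYP-D3(BJ)/def2-SVP in the gas phase, in free energy (low modes after Grimme, 1 atm), above the separated molecules. A molar standard state gives a 28.4 kcal/mol barrier at ωB97M-V/def2-TZVP//B3LYP-D3(BJ)/def2-SVP in the gas phase, in free energy (harmonic, 1 M), above the separated molecules. With the low modes after Grimme, that standard state gives a 29.7 kcal/mol barrier at ωB97M-V/def2-TZVP//B3LYP-D3(BJ)/def2-SVP in the gas phase, in free energy (low modes after Grimme, 1 M), above the separated molecules.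

All of these count from the separated molecules. The two partners also form a complex at the reactant end of the path, and the count can start there. From that minimum the saddle point stands at a 24.5 kcal/mol barrier at ωB97M-V/def2-TZVP//B3LYP-D3(BJ)/def2-SVP in the gas phase, in electronic energy, above the complex of the two partners. The same zero yields a 25.6 kcal/mol barrier at ωB97M-V/def2-TZVP//B3LYP-D3(BJ)/def2-SVP in the gas phase, in free energy (harmonic, 1 M), above the complex of the two partners.

The step ends at a reaction energy of -20.5 kcal/mol at ωB97M-V/def2-TZVP//B3LYP-D3(BJ)/def2-SVP in the gas phase, in electronic energy, between the separate, relaxed molecules of the two sides. The blind forecast of -25.0 kcal/mol for the reaction energy in electronic energy between the separate, relaxed molecules of the two sides at ωB97M-V/def2-TZVP//B3LYP-D3(BJ)/def2-SVP in the gas phase came out 4.5 kcal/mol too low. The path has a reaction energy of -13.4 kcal/mol at ωB97M-V/def2-TZVP//B3LYP-D3(BJ)/def2-SVP in the gas phase, in electronic energy, between the minima at the two ends of the path. The geometry method gives a reaction energy of -6.4 kcal/mol at B3LYP-D3(BJ)/def2-SVP in the gas phase, in electronic energy, between the minima at the two ends of the path.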